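At the reactant end of the path, before any bond has started to change, there are two separate molecules: the diazo compound `CC(=O)[CH:8]=[N+:7]=[N-:3]` and the alkene `CO[C:4](C)=[CH2:5]`. The product they give is `CO[C@:4]1(C)[C@H:8](C(C)=O)[N:7]=[N:3][CH2:5]1`. As drawn, from left to right, this step is a 1,3-dipolar cycloaddition of a diazo compound to an alkene.

Note to self: keep the atoms straight. In the diazo compound the chain runs C8, N7, N3. C8 is the carbon end; it carries one hydrogen and an acetyl group, whose carbonyl carbon is bonded straight to C8. N7 is the middle nitrogen and bears the formal plus charge as drawn. N3 is the terminal nitrogen, bears the formal minus charge and has no other substituent. The alkene has C4 and C5 as its two double-bonded carbons. C4 is the substituted end: it carries a methoxy group, attached through oxygen, and a methyl group, and no hydrogen. C5 is a bare methylene end with two hydrogens.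

What has to happen, read from the drawings: two bonds form. C8-C4 is a new bond, joining the acetyl-bearing carbon to the carbon with the methoxy and methyl groups. N3-C5 is a new bond, joining the terminal nitrogen to the methylene end. C8-N7 drops to a single bond. C4-C5 drops to a single bond. N7-N3 is drawn as a double bond on both sides of the arrow, and the formal charges on N7 and N3 are absent from the product. No hydrogen moves and no atom leaves: every atom of both molecules ends up in the one product.

The product has a five-membered ring running C4, C8, N7, N3, C5. C4 and C8 are neighbours in that ring, with the methoxy and methyl groups on C4 and the acetyl group and a hydrogen on C8. C5 is a ring methylene between N3 and C4. C4 and C8 are both stereocentres, each with its configuration specified in the drawing.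

At the saddle point the reacting atoms C8, N7, N3, C5 and C4 form a ring of five atoms.

A bond's progress is the share made of its change in Wiberg bond order from end to end of the path; the energies, electronic, in the gas phase, at B3LYP-D3(BJ)/def2-SVP, count from the complex of the two partners. This step's barrier is 28.8 kcal/mol and its reaction energy -7.3 kcal/mol. The saddle point in numbers: C8-C4 2.27 Å (bond order 0.34) and N3-C5 2.05 Å (bond order 0.45). On the mean the two forming bonds have come 41% of their way at the saddle point; the 657 steps of its class computed alike show a median of 34%, eight of ten between 27% and 39%: this step lies over the upper end of that span. Cut in two at their median reaction energy, -23.3 kcal/mol, these steps part so: the more downhill half has its saddle points at a median of 32%, the other half at 37%: in this class the bonds have come less far at the saddle points of the more downhill steps; this step is of the less downhill half. Over 87 classes computed alike the classes' saddle points lie at a median of 27% in the most downhill third of the classes, by their median reaction energies (-107.9 kcal/mol to -31.5 kcal/mol), of 39% in the middle third and of 51% in the third at the uphill end (-9.5 kcal/mol to +39.7 kcal/mol); this step's class, at -23.3 kcal/mol, stands in the middle third; for related steps textbooks know this direction, the more downhill the earlier the saddle point, as the Hammond postulate. In this step's class the bonds have come within 7 points of the class's median in eight of ten or more of the steps: so much to allow for on a next step of the class; less far the more downhill that next step is. On the same geometries the more reliable ωB97M-V/def2-TZVP gives this step a reaction energy of -15.2 kcal/mol. At ωB97M-V/def2-TZVP the median reaction energy for this step's class would be about -31 kcal/mol in place of -23.3 kcal/mol.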